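Both sides of this step share every bond, both chlorine atoms, the acid and the amide: `c1c(Cl)c2c(cc1Cl)[nH][c:3](C(=O)O)[c:7]2[NH:6][C:4]([c:5]1cccc[cH:2]1)=[O:1]`. The core is an indole, a five-membered ring fused to a benzene ring, and the chlorine atoms sit on the benzene half. C3 carries the carboxylic acid and lies beside the ring nitrogen. C7, its neighbour in the ring, carries N6. Past C7 lies the ring fusion, with a chlorine atom on the next carbon of the benzene ring. N6 holds H6 and the benzoyl group, where C4 bears O1 and joins the phenyl ring through C5.

The motion is a rotation around the bond from carbon to nitrogen in an N-aryl amide.

Which group keeps O1 company at each end? How far does C4-N6 stretch on the way round? Does N6 stay flat? Do the indole and the phenyl ring stay still while the amide turns? What does the turn cost?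

Coordinates and energies were obtained with OrbMol v2 (a neural network potential).

Start with the carbonyl. The side of O1 is held by C7 in the starting form and by H6 in the final form. The torsion angle O1-C4-N6-H6 goes from about 160° through 57° at the top of the barrier to about 10°. At the top of the barrier the dihedral angle O1-C4-N6-C7 comes to -77°; it is about 0° in the starting form and about -165° in the final form. At the top of the barrier both groups on N6 lean toward O1, one on each face of the carbonyl plane.

Now the nitrogen and its bonds. C4-N6 goes from 1.38 Å in the starting form to 1.46 Å at the top of the barrier and to 1.38 Å in the final form. The angle sum at N6 reads about 345° at the top of the barrier, against 356° in the starting form and 359° in the final form. At the top of the barrier C4-C5 stands at 1.48 Å; it is 1.50 Å in the starting form and 1.50 Å in the final form.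

Then the ring systems at either end of the amide. The group joined through N6-C7 turns as well. The departure from flat about N6-C7 moves from about 55° through about 25° at the top of the barrier to about 50°. C4-C5 turns as well on the way. The twist about C4-C5 (zero when flat) is about 25° in the starting form, about 5° at the top of the barrier and about 40° in the final form.

On to the cost of the turn.

Barriers count from the starting form, in gas-phase electronic energy, unless noted.

The path crosses a saddle point 12.2 kcal/mol above the start in electronic energy. The same point carries a barrier of 12.2 kcal/mol in free energy at 298 K, low modes after Grimme.

The path was traced from one starting conformer.

The step ends 1.1 kcal/mol above its start in electronic energy. That leaves 11.1 kcal/mol in electronic energy for the reverse step.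

The potential aims to copy ωB97M-V with def2-TZVPD.

The free energy of the step at 298 K comes to 1.0 kcal/mol.

Only one of the two ways over the top was calculated.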